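Step to keep straight, starting from the drawing: `[CH2:2]=[S+:7][O-:6].C/[CH:9]=[CH:8]\c1ccncc1>>C[C@H:9]1[CH2:2][S:7][O:6][C@H:8]1c1ccncc1`. C2 is a methylene end, double-bonded to S7. S7 carries the formal positive charge and a single bond to O6, which carries the formal negative charge. On the alkene, C9 bears a methyl group and C8 bears a pyridine ring, attached through the ring carbon opposite the ring nitrogen. As drawn, the methyl group and the ring are cis across C9-C8.

The step drawn here, read from left to right, is a 1,3-dipolar cycloaddition of a sulfine (a thiocarbonyl oxide) to an alkene.

Reading the two sides against each other, two bonds form: C2-C9 and O6-C8. C2-S7 drops to a single bond, and so does C9-C8. The product is a ring of five atoms, running C2, S7, O6, C8, C9, and it carries no formal charges. The methyl group stays on C9 and the pyridine ring on C8.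

The saddle point and the minima on both sides were optimised at B3LYP-D3(BJ)/def2-SVP. At the saddle point, the reacting atoms form a ring of five atoms, and the shape is exo, with methyl as the reference group. Every other level in these notes is a single point on those geometries. Two questions for this one saddle point: how high is the barrier at each level, and how far apart do the levels put it?

Unless something else is named, an energy here is an electronic energy at B3LYP-D3(BJ)/def2-SVP in the gas phase, and a barrier is counted from the separated molecules. The reference value for these notes is a barrier of 10.2 kcal/mol in electronic energy above the separated molecules at B3LYP-D3(BJ)/def2-SVP in the gas phase. The first single point gives a barrier of 15.6 kcal/mol in electronic energy above the separated molecules at M06-2X/6-311+G(d,p)//B3LYP-D3(BJ)/def2-SVP in the gas phase. The same functional on another basis set gives a barrier of 21.2 kcal/mol in electronic energy above the separated molecules at M06-2X/def2-TZVP//B3LYP-D3(BJ)/def2-SVP in the gas phase. The next functional has a barrier of 16.7 kcal/mol in electronic energy above the separated molecules at PBE0-D3(BJ)/def2-TZVP//B3LYP-D3(BJ)/def2-SVP in the gas phase. The final functional comes with two basis sets. One gives a barrier of 16.0 kcal/mol in electronic energy above the separated molecules at ωB97X-D/def2-SVP//B3LYP-D3(BJ)/def2-SVP in the gas phase. The other gives a barrier of 23.0 kcal/mol in electronic energy above the separated molecules at ωB97X-D/def2-TZVP//B3LYP-D3(BJ)/def2-SVP in the gas phase.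

What about the far end of the step, the product against the two reactants? The geometry's own level has a -44.6 kcal/mol reaction energy in electronic energy between the separate, relaxed molecules of the two sides at B3LYP-D3(BJ)/def2-SVP in the gas phase. In the same order as before, the opening pair of single points has a -49.1 kcal/mol reaction energy in electronic energy between the separate, relaxed molecules of the two sides at M06-2X/6-311+G(d,p)//B3LYP-D3(BJ)/def2-SVP in the gas phase and a -37.3 kcal/mol reaction energy in electronic energy between the separate, relaxed molecules of the two sides at M06-2X/def2-TZVP//B3LYP-D3(BJ)/def2-SVP in the gas phase. The third has a -35.6 kcal/mol reaction energy in electronic energy between the separate, relaxed molecules of the two sides at PBE0-D3(BJ)/def2-TZVP//B3LYP-D3(BJ)/def2-SVP in the gas phase. The closing pair has a -50.4 kcal/mol reaction energy in electronic energy between the separate, relaxed molecules of the two sides at ωB97X-D/def2-SVP//B3LYP-D3(BJ)/def2-SVP in the gas phase and a -32.8 kcal/mol reaction energy in electronic energy between the separate, relaxed molecules of the two sides at ωB97X-D/def2-TZVP//B3LYP-D3(BJ)/def2-SVP in the gas phase.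

Back to the barrier, now with each single point set against the geometry's own level. How large is each shift? Taking the levels in the same order, going from B3LYP-D3(BJ)/def2-SVP to M06-2X/6-311+G(d,p)//B3LYP-D3(BJ)/def2-SVP, in electronic energy in the gas phase, raises the barrier, counted from the separated molecules, by 5.4 kcal/mol. Next, going from B3LYP-D3(BJ)/def2-SVP to M06-2X/def2-TZVP//B3LYP-D3(BJ)/def2-SVP, in electronic energy in the gas phase, raises the barrier, counted from the separated molecules, by 11.0 kcal/mol. For the third level, going from B3LYP-D3(BJ)/def2-SVP to PBE0-D3(BJ)/def2-TZVP//B3LYP-D3(BJ)/def2-SVP, in electronic energy in the gas phase, raises the barrier, counted from the separated molecules, by 6.5 kcal/mol. For the fourth, going from B3LYP-D3(BJ)/def2-SVP to ωB97X-D/def2-SVP//B3LYP-D3(BJ)/def2-SVP, in electronic energy in the gas phase, raises the barrier, counted from the separated molecules, by 5.8 kcal/mol. Finally, going from B3LYP-D3(BJ)/def2-SVP to ωB97X-D/def2-TZVP//B3LYP-D3(BJ)/def2-SVP, in electronic energy in the gas phase, raises the barrier, counted from the separated molecules, by 12.8 kcal/mol.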